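The bonds that have to be made and broken can be read off the drawing `O=[c:1]1[o:2][n:7][c:4](-[c:6]2ccc(-c3ccccc3Cl)nc2)[o:9]1>>O=[C:1]=[O:2].Clc1ccccc1-c1cc[c:6]([N:7]=[C:4]=[O:9])cn1`. C6-N7 forms. C6-C4 breaks, N7-O2 breaks and C1-O9 breaks. As drawn, from left to right, this step is a loss of carbon dioxide from a dioxazolone to an isocyanate (the Lossen type).

The starting material is a five-membered ring of two carbons, two oxygens and one nitrogen. In it, C1 carries an exocyclic carbonyl oxygen and is bonded to O2 and O9, O2 is bonded to N7, N7 is double-bonded to C4, and C4 is bonded to O9. C4 also carries an aryl group through C6, a carbon of a pyridine ring whose neighbours in that ring are two carbons. The pyridine nitrogen lies one ring carbon away from C6. The ring carbon on the other side of that nitrogen carries a phenyl ring, and this phenyl has a chlorine ortho to the link between the two rings. None of C1, C4 and N7 carries a hydrogen.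

Two molecules stand on the product side. One is carbon dioxide, built from C1, O2 and the exocyclic oxygen of C1; here O2-C1 rises to a double bond. The other is the isocyanate, where the chain of N7, C4 and O9 is attached to the pyridine at C6. C6 passes from C4 to N7, which puts the aryl group on nitrogen. C4-O9 rises to a double bond.

All energies are electronic energies in the gas phase; one set of geometries, optimised at B3LYP-D3(BJ)/def2-SVP, serves both levels; by reaction energy is meant the difference between the separate, relaxed molecules of the two sides. This step's reaction energy reads -41.7 kcal/mol at B3LYP-D3(BJ)/def2-SVP and -38.4 kcal/mol at ωB97M-V/def2-TZVP; that is a shift of +3.3 kcal/mol. Among the 256 steps counted for this class, the same change of level shifts the reaction energy by +3.1 kcal/mol in the median, by +2.8 kcal/mol to +3.5 kcal/mol in eight of ten; among those counted, this step lies inside that span. As to a further step of the class, the estimate of the reaction energy at ωB97M-V/def2-TZVP is the value at B3LYP-D3(BJ)/def2-SVP plus 3.1 kcal/mol, with a margin of 0.4 kcal/mol (how far the span above reaches from its median); the margin tells how well the one level can stand in for the other in this class, not how accurate either is. On this step: -41.7 kcal/mol plus 3.1 kcal/mol gives -38.6 kcal/mol, where ωB97M-V/def2-TZVP gives -38.4 kcal/mol; the difference, 0.2 kcal/mol, is inside the margin.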